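The bonds to be made and broken can be read off the labelled atoms in `C[Si](C)(C)C[C:8]1=[CH:5][S:3][C@H:1]1C>>C[Si](C)(C)C/[C:8](=[CH:1]\C)[CH:5]=[S:3]`. As drawn, from left to right, this step is a four-electron ring opening of a 2H-thiete. The reactant is a four-membered ring of S3, C5, C8 and C1, with one sulfur and three carbons. C1 is the saturated ring carbon: it carries a hydrogen and a methyl group, it is a stereocentre as drawn, and it is bonded to S3 and C8. C8 carries a trimethylsilylmethyl group through its methylene carbon, and C5 carries a hydrogen. In the ring, C5 and C8 share the double bond. The product is an open chain, an unsaturated thioaldehyde. S3-C1 breaks. C8-C1 rises to a double bond. C5-C8 drops to a single bond. S3-C5 rises to a double bond. C5 is now the thioaldehyde carbon, with its hydrogen and a terminal sulfur. C1 in the product is an alkene carbon with no stereocentre. Across C8-C1, the methyl group on C1 stands on the same side as the trimethylsilylmethyl group on C8, and C5 stands opposite the methyl group. As its zero a barrier has the reactant at its lowest located minimum; a solvent model enters by single points alone, on the geometries optimised in the gas phase; all barriers rest on electronic energies from B3LYP-D3(BJ)/def2-SVP. This step's barrier stands at 22.4 kcal/mol in the gas phase and at 21.8 kcal/mol in a conductor-like polarizable continuum model of toluene: the change of medium shifts the barrier by -0.6 kcal/mol. With 106 steps of this class counted, this change of medium moves the barrier by -0.6 kcal/mol in the median; -1.1 kcal/mol to -0.1 kcal/mol covers eight of ten steps; this step is one of the counted; it lies within that span. Turning to a further step of this class, to get the barrier in the conductor-like model of toluene, take 0.6 kcal/mol off the one in the gas phase; the margin that goes with the estimate is 0.5 kcal/mol, the span's greatest distance from the median; the margin is as wide as the shift scatters in the class and says nothing of a model's accuracy; with 0.5 kcal/mol of margin on 0.6 kcal/mol, eight cases of ten share the sign of the shift, while its size runs from -1.1 kcal/mol to -0.1 kcal/mol: which way is settled, how far is not. For the step at hand, 22.4 kcal/mol less 0.6 kcal/mol gives 21.8 kcal/mol, the very value computed in the conductor-like model of toluene, to the tenth; with nothing taken off the gap would be 0.6 kcal/mol.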